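What a forecaster could see in this case was limited to the drawn structures, the bonds that change, the level and the medium; it saw no number of the calculation, neither a length nor an energy. The step is drawn as `[OH-:4].C[CH:5](C)[N+:3](C)(C)C>>C[CH:5](C)[OH:4].C[N:3](C)C`. The step drawn here, read from left to right, is a bimolecular nucleophilic substitution at an onium salt by an anion. Partner A is `[OH-:4]`, which bears O4, and partner B is `C[CH:5](C)[N+:3](C)(C)C`, which bears N3 and C5. As drawn, O4 carries a negative formal charge and no bond to carbon, while N3 carries a positive formal charge and four bonds to carbon: three to methyl groups and one to C5. C5 also bears two methyl groups and one hydrogen. It is a secondary carbon. The new bond O4-C5 forms and C5-N3 breaks, leaving the alcohol `CC(C)O` and the neutral amine `CN(C)C`.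

From these structures alone, the forecaster reasoned that a quaternary nitrogen would leave the C5-N3 bond weak and polarised. It reasoned that an anion and a cation combining to two neutral molecules should make the step strongly exothermic, and that this should push the transition state toward the reactant side. The forecaster expected the methyl groups on C5 and on N3 to raise the barrier above that of a primary carbon. It thought a small and strong nucleophile should offset part of that rise. The forecaster assumed that the barrier should be counted from an ion pair with the anion anchored near the cation. It expected an early transition state, with C5-N3 only somewhat stretched and O4-C5 still long. It judged that the good leaving group should favour this early position.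

For the energies of this step, the level is ωB97M-V/def2-TZVP//B3LYP-D3(BJ)/ma-def2-SVP (with p functions on hydrogen) in a conductor-like polarizable continuum model of acetonitrile, the energies are given in electronic energy and a barrier is counted from the complex of the two partners, unless something else is named; the geometries were optimised in that medium too. How do the frontier orbitals of the two partners line up? The gap from the HOMO of partner A to the LUMO of partner B at B3LYP-D3(BJ)/ma-def2-SVP (with p functions on hydrogen), 5.6 eV, is smaller than the gap from the HOMO of partner B to the LUMO of partner A at B3LYP-D3(BJ)/ma-def2-SVP (with p functions on hydrogen), 12.1 eV. The path has a single stage, and the saddle point on it has a single imaginary frequency of 475i cm-1. The step as a whole comes with a reaction energy that comes to -24.4 kcal/mol in electronic energy between the minima at the two ends of the path at ωB97M-V/def2-TZVP//B3LYP-D3(BJ)/ma-def2-SVP (with p functions on hydrogen) in a conductor-like polarizable continuum model of acetonitrile. For the climb itself the calculation arrives at a 28.2 kcal/mol barrier in electronic energy above the complex of the two partners at ωB97M-V/def2-TZVP//B3LYP-D3(BJ)/ma-def2-SVP (with p functions on hydrogen) in a conductor-like polarizable continuum model of acetonitrile. The blind forecast of 17.0 kcal/mol for the barrier in electronic energy above the complex of the two partners at ωB97M-V/def2-TZVP//B3LYP-D3(BJ)/ma-def2-SVP (with p functions on hydrogen) in a conductor-like polarizable continuum model of acetonitrile was 11.2 kcal/mol too low.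

The geometry comes next, with the bond that breaks. The optimised structures have C5-N3 at 1.55 Å at the reactant end of the path and C5-N3 at 2.12 Å at the transition state. The forecast of 1.95 Å for C5-N3 was 0.17 Å too short. For the bond being made, the path offers O4-C5 at 1.44 Å at the product end of the path and O4-C5 at 2.25 Å at the transition state. The forecast of 2.25 Å for O4-C5 was exactly right, which counts as a hit. The three reacting atoms at the saddle point span an angle O4-C5-N3 of 157° at the transition state.

How far have the bonds come, and where has the charge gone? By bond order is meant the Wiberg bond order in the IAO basis, by charge the IAO charge, at B3LYP-D3(BJ)/ma-def2-SVP (with p functions on hydrogen). The saddle point has O4-C5 with a bond order of 0.29 at the transition state and C5-N3 with a bond order of 0.40. Between the partners, partner A has given up 0.24 e of charge at the transition state, and partner B has taken up 0.24 e of charge at the transition state. On the attacking side the path has O4 with a charge of -1.20 e at the reactant end of the path and O4 with a charge of -1.06 e at the transition state. On the leaving side it has N3 with a charge of 0.07 e at the reactant end of the path and N3 with a charge of -0.10 e at the transition state. In terms of progress, O4-C5 stands at 29% of its change in bond order, and C5-N3 stands at 55% of its change in bond order. On average the two forming and breaking bonds stand at 42% of their change in bond order. The blind forecast that the transition state would be early does not hold: the transition state is central.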